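Two bonds have to be made in `[CH:7]#[N+:2][S-:6].C[C:5]1=[CH:4]CCC1=O>>C[C@@:5]12C(=O)CC[C@@H:4]1[S:6][N:2]=[CH:7]2`: C7-C5 and S6-C4. None has to be broken outright. In `[CH:7]#[N+:2][S-:6]`, C7 carries one hydrogen and is triply bonded to N2. N2 bears the positive formal charge and holds S6, the atom with the negative formal charge. C7 and S6 are thus the two ends of a chain of three heavy atoms. The partner `C[C:5]1=[CH:4]CCC1=O` is a ketone with a five-membered ring. In it, C5 carries the methyl group and stands next to the carbonyl carbon, and C5 is doubly bonded to C4, which carries one hydrogen. C5-C4 drops to a single bond. C7-N2 is drawn triple on the left and double on the right. On the right, S6 is bonded to N2 and C4, and C7 is bonded to C5 and keeps its hydrogen. C5 then holds four carbon neighbours: the methyl carbon, the carbonyl carbon, C4 and C7. A new ring closes through C7, N2, S6, C4 and C5. The structure `C[C@]12C=NS[C@H]1CCC2=O` consists of two five-membered rings that share one bond.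

The step drawn here, read from left to right, is a 1,3-dipolar cycloaddition of a nitrile sulfide to an alkene.

Two conventions apply to everything that comes next. Unless something else is named, an energy here is an electronic energy at B3LYP-D3(BJ)/def2-SVP in the gas phase, and a barrier is counted from the complex of the two partners. In addition, by bond order is meant the Wiberg bond order in the IAO basis. The path has a single stage.

Where does the transition state lie? The transition state lies at 35% of the stretch of the path in which the bonds change. The atom pairs to look at there are C7 and C5, and S6 and C4. 35% into the stretch of the path in which the bonds change, the electronic energy at B3LYP-D3(BJ)/def2-SVP in the gas phase stands at 12.1 kcal/mol above the complex of the two partners; C7-C5 is 2.21 Å long (bond order 0.27), S6-C4 is 2.69 Å long (0.30). How high is the barrier? The calculation gives a barrier of 12.1 kcal/mol in electronic energy above the complex of the two partners at B3LYP-D3(BJ)/def2-SVP in the gas phase. Beside it stands a barrier of 14.6 kcal/mol in electronic energy above the complex of the two partners at ωB97M-V/def2-TZVP//B3LYP-D3(BJ)/def2-SVP in the gas phase. How far have the bond changes come at the transition state? Judged by how far the bond changes have come, the transition state is early.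

Then the same two bonds, C7-C5 and S6-C4, are the ones to look at again. 98% into the stretch of the path in which the bonds change, the electronic energy at B3LYP-D3(BJ)/def2-SVP in the gas phase stands at 22.7 kcal/mol below the complex of the two partners; C7-C5 is 1.54 Å long (bond order 0.93), S6-C4 is 2.09 Å long (0.88). The point at 98% of that stretch is not the path's end: its energy stands 8.8 kcal/mol above the minimum at the product end of the path. The step has a -31.5 kcal/mol reaction energy in electronic energy between the minima at the two ends of the path at B3LYP-D3(BJ)/def2-SVP in the gas phase. On the same geometries the more reliable ωB97M-V/def2-TZVP gives this step a reaction energy of -40.4 kcal/mol.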